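First stop, the neighbours of the turning bond, and the first drawing is case A: `c12[n:8]([cH:10]c(cc2)/C(=C/C(=O)NC)c2ccccc2)[c:3](-[c:9]2[c:12](cc(F)c[cH:7]2)[C:2](F)([F:4])[F:11])[c:6]([NH2:5])n1`. Around C3-C9 of case A, C6 bears an amino group, N8 belongs to a fused ring, C12 bears a trifluoromethyl group and C7 bears a hydrogen. The second drawing is case B: `n1(n[c:20](C(F)(F)[F:19])[c:15](-[c:22]2[cH:17]ccc3n(c[cH:14][c:21]23)C(=O)[C@H]2CCCN2C#N)[cH:16]1)CCC#C`. Next to the axis of case B, C17 bears a hydrogen, C21 belongs to a fused ring, C16 bears a hydrogen and C20 bears a trifluoromethyl group.

Reading those side by side, the common ground runs like this: in each drawing a benzene ring is bonded to an azole ring, a fused ring system sits on a single side of the axis, and a trifluoromethyl group sits on a carbon beside it. Each shows a biaryl-type turn through the plane. The differences at the axis are just as plain. In case A the trifluoromethyl group hangs on the benzene ring, and the azole side, an imidazole fused to a pyridine, offers an amino group and a ring nitrogen. In case B the trifluoromethyl group hangs on the pyrazole ring, and the benzene side belongs to an indole, with the ring-fusion carbon C21 facing the axis. Both energies and geometries are those of OrbMol v2, which is a neural network potential. Further out, case A has a fluorine on its benzene ring and, on its pyridine ring, an alkene carrying a phenyl ring and a methyl amide. Case B has a butynyl chain on a pyrazole nitrogen and, on the indole nitrogen, a carbonyl leading to a pyrrolidine ring with a cyano group on its nitrogen. The molecules differ in more than the groups beside the axis.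

Now the motion in case A. Going through the plane brings C6 of case A past C7 and N8 past C12. The twist of one ring against the other of case A reads 13° at the saddle point, against about 85° before the turn and about 60° after the turn. The torsion angle C6-C3-C9-C12 of case A is 172° at the saddle. Where C6 of case A passes C7, the nearest approach is H5···H7 at 1.99 Å, and on the edge where N8 of case A faces C12, the closest contact at the saddle point is H10···F11 at 1.94 Å. The angle C6-C3-C9 of case A moves from 132° through 125° at the transition state to 130°. At the transition state C3-C9 of case A comes to 1.49 Å; it is 1.48 Å before the turn and 1.47 Å after the turn. C12-C2 of case A turns as well on the way; the torsion C9-C12-C2-F4 of case A measures 40° at the transition state.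

Next, the energy bookkeeping. Gas-phase electronic energy is meant, counted from the starting minimum. The turn takes a climb of 22.0 kcal/mol to the saddle point for case A. Each barrier comes from one starting conformer only. The end of case A lies 1.2 kcal/mol above the start, which leaves a return barrier of case A of 20.8 kcal/mol.

On to the other axis, where the ring edges meet new partners. At the saddle point C21 of case B faces C16 and C17 faces C20. The twist of one ring against the other of case B reads 0° at the saddle, against about 50° before the turn and about 50° after the turn. The torsion angle C21-C22-C15-C20 of case B is 180° in the transition state. At the transition state, where C21 of case B meets C16, H14···H16 is down to 1.84 Å, and at the saddle point, where C17 of case B meets C20, H17···F19 is down to 2.25 Å. At the transition state C22-C15 of case B comes to 1.48 Å; it is 1.47 Å before the turn and 1.47 Å after the turn. The angle C22-C15-C16 of case B stays at 127° throughout.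

The profile here peaks at a saddle point 5.3 kcal/mol above the start for case B. Case B passes over a barrier 16.7 kcal/mol lower than that of case A. End minus start of case B comes to 0.4 kcal/mol, and the two count as level. The potential imitates ωB97M-V with def2-TZVPD. Worth keeping in mind for later use of these notes. Each molecule has a single located transition state here, and more may exist.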